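`CC(=O)[N-:7]/[N+:8](C)=[N:1]/C.C1CC1[CH:9]=[CH2:2]>>CC(=O)[N:7]1[N:8](C)[N:1](C)[C@@H:9](C2CC2)[CH2:2]1`

`C/[N:1]=[N+:8](\C)[N-:7]C(=O)C(F)(F)F.C1CC1[CH:9]=[CH2:2]>>C[N:1]1[N:8](C)[N:7](C(=O)C(F)(F)F)[CH2:2][C@@H:9]1C1CC1`

The two reactions drawn here belong to one class: read from left to right, each is a 1,3-dipolar cycloaddition of an azimine to an alkene.

The single change between the two structures lies in the acyl group on N7: the acetyl member carries an acetyl group there and the trifluoroacetyl member a trifluoroacetyl group, in which three fluorines take the places of the three hydrogens on the carbon attached to the carbonyl. The varied group sits directly on N7, an atom that gains a bond. Each azimine is a chain of three nitrogens. N1 bears a methyl group and is drawn double-bonded to N8; N8 bears a second methyl group and the formal positive charge; N7 bears the formal negative charge. The alkene is vinylcyclopropane in both reactions, with C9 carrying the cyclopropyl ring and C2 as its methylene end. Two bonds form in each reaction: N1-C9 forms, and N7-C2 forms. None of the drawn bonds breaks. N1-N8 drops to a single bond, and C9-C2 drops to a single bond. Each product is a neutral saturated ring of five atoms, running N7, N8, N1, C9, C2 and back to N7. In this ring N7 keeps its acyl group, N8 and N1 keep their methyl groups, C9 keeps the cyclopropyl ring, and C2 is a ring methylene.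

The numbers compared are barriers at B3LYP-D3(BJ)/def2-SVP in the gas phase; which barrier is the lower is said only for gaps over 1.0 kcal/mol; no structure is optimised anew for the other kind of energy: geometries and harmonic frequencies are those of B3LYP-D3(BJ)/def2-SVP; for either member a barrier is the height above the separated molecules; a free energy here means 298.15 K and an ideal gas at 1 atm for every molecule; two freely moving molecules have become one body at the saddle point, which trades translation and rotation for vibration, and the free energy counts this trade where the electronic energy does not.

The barriers in electronic energy are 2.1 kcal/mol for the acetyl member and 2.4 kcal/mol for the trifluoroacetyl member; the gap, 0.3 kcal/mol, is too close to call.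

The acetyl member comes to a barrier of 17.4 kcal/mol in free energy, the trifluoroacetyl member to one of 18.5 kcal/mol; the acetyl member's is the lower by 1.1 kcal/mol.

The change from electronic energy to free energy moves the acetyl member's barrier by +15.3 kcal/mol and the trifluoroacetyl member's by +16.1 kcal/mol; the trifluoroacetyl member's barrier less the acetyl member's makes a gap of +0.3 kcal/mol before the change and of +1.1 kcal/mol after, a move of 0.8 kcal/mol.

Over 192 counted pairs, made of 165 reactions of this class, the sizes of the moves have these medians: 15.6 kcal/mol for a barrier, 0.5 kcal/mol for a gap; for eight of ten gaps the move is 0.9 kcal/mol or less; where the gap is called in electronic energy, in 120 pairs, the order holds in free energy in 101, turns in none and is too close to call in 19; this pair is among those counted.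

For a further pair of this class, the estimate of the gap in free energy is the gap in electronic energy, to within 0.9 kcal/mol in eight cases of ten; the barriers themselves move at least twice as far: 15.6 kcal/mol in the median against 0.5 kcal/mol; these numbers leave aside how near the harmonic treatment comes to the truth.

The gap of this pair moves by 0.8 kcal/mol, which lies within the 0.9 kcal/mol that covers eight cases of ten; and an order that cannot be called in electronic energy is called in free energy: the lower barrier is the acetyl member's.

How often such an estimate holds was counted on some computed cases of the class; for further cases it may hold less often.

On the same geometries the more reliable ωB97M-V/def2-TZVP gives electronic barriers of 9.1 kcal/mol for the acetyl member and 10.1 kcal/mol for the trifluoroacetyl member.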